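In the six-membered ring of `C[C@@H:1]1[CH:7]=[C:4](c2ccncc2)[CH2:6][N:3]=[N:2]1`, C1 carries a methyl group and a hydrogen and is a stereocentre, while C4 carries a pyridyl group, bound through the ring carbon opposite the pyridine nitrogen. C6 is a methylene carbon, and C7 bears one hydrogen. The ring runs from C1 through C7, C4, C6, N3 and N2 back to C1, and it holds two double bonds, one between C7 and C4 and one between N2 and N3. The reaction as drawn is `C[C@@H:1]1[CH:7]=[C:4](c2ccncc2)[CH2:6][N:3]=[N:2]1>>C/[CH:1]=[CH:7]/[C:4](c1ccncc1)=[CH2:6].[N:3]#[N:2]`. C1 and C6 are the two ring carbons attached to nitrogen, and each stands next to the carbon-carbon double bond, C1 through C7 and C6 through C4. The methyl group therefore stands on a carbon that parts from nitrogen, and the pyridyl group on an atom of the double bond. One molecule goes in and two come out. C1-N2 and C6-N3 break, so the ring opens on both sides of the nitrogen pair and releases N2 and N3 as dinitrogen. What stays behind is a chain of four carbons, C1, C7, C4 and C6, whose double bond has moved from the middle to the two ends. C1 and C7 end up joined by a double bond drawn trans, with the methyl group and C4 on opposite sides. The methyl and pyridyl groups take no part in the bond changes, and the diene keeps them on C1 and C4. How high is the barrier to this extrusion?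

Each number in a solvent rests on single points at the gas-phase geometries, in electronic energy at B3LYP-D3(BJ)/def2-SVP, and is set against the gas phase; the barrier is counted from the minimum at the reactant end of the path; up to 0.5 kcal/mol counts as about the same. For the extrusion of dinitrogen the calculation finds a barrier of 9.2 kcal/mol in the gas phase. The conductor-like model raises the barrier by 2.0 kcal/mol in acetonitrile and raises it by 1.1 kcal/mol in toluene. SMD raises the barrier by 2.6 kcal/mol in acetonitrile and raises it by 1.4 kcal/mol in toluene. For acetonitrile SMD leaves the barrier 0.6 kcal/mol above the conductor-like model's, the larger of the two gaps between the models. Charges are IAO charges. The labelled atoms are the four ring carbons C1, C7, C4 and C6 and the two ring nitrogens N2 and N3 as drawn: C1-N2 and C6-N3 break, C1-C7 and C4-C6 rise to double bonds, C7-C4 drops to a single bond, and N3-N2 rises to a triple bond. The labelled atoms bear about as much charge, whatever its sign, at the transition state as at the reactant end of the path. Take 100 steps computed alike whose labelled atoms bear about as much charge, signs aside, at the transition state: acetonitrile in the conductor-like model lowers the barrier in 48 of them, leaves it about the same in 35 and raises it in 17; this step is among the 17 with the higher barrier; in SMD acetonitrile raises this step's barrier.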